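Start with what is drawn. In the reactant `N[C:1](=O)/[C:6]([OH:9])=[CH:4]/O`, C6 carries three things: the hydroxyl oxygen O9, the amide carbon C1, and a double bond to C4. C4 bears a hydrogen and a hydroxyl group of its own. C1 is the carbonyl carbon of a primary amide. In the product `[H]/[O+:9]=[C-:6]\[CH:4](O)[C:1](N)=O` the amide sits on the neighbouring carbon. C1-C6 breaks and C1-C4 forms, so the whole amide group shifts from one carbon of the alkene to the other. C4 ends with four single bonds. C6 keeps only two neighbours, C4 and O9, and is drawn with C6-O9 now a double bond and with a negative formal charge beside a positive one on O9.

At the saddle point the reacting atoms C1, C4 and C6 form a ring of three atoms, with the amide carbon bridging the two carbons between which it moves.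

How high is the climb for a shift of this kind, and how high above the reactant does the product lie? And how much does the barrier move when the method changes? A word on conventions: what follows is electronic energy at B3LYP-D3(BJ)/def2-SVP in the gas phase wherever nothing else is named, with each barrier counted from the minimum at the reactant end of the path. The saddle point and the minima on both sides were optimised there, and every other level is a single point on those geometries.

The calculation gives a barrier of 69.0 kcal/mol in electronic energy above the minimum at the reactant end of the path at B3LYP-D3(BJ)/def2-SVP in the gas phase. For the product end it gives a reaction energy of 51.6 kcal/mol in electronic energy between the minima at the two ends of the path at B3LYP-D3(BJ)/def2-SVP in the gas phase.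

Now the same functional with its dispersion term left off. The calculation gives a barrier of 69.4 kcal/mol in electronic energy above the minimum at the reactant end of the path at B3LYP/def2-SVP//B3LYP-D3(BJ)/def2-SVP in the gas phase, and going from B3LYP-D3(BJ)/def2-SVP to B3LYP/def2-SVP//B3LYP-D3(BJ)/def2-SVP, in electronic energy in the gas phase, moves the barrier, counted from the minimum at the reactant end of the path, by 0.4 kcal/mol, which counts as about the same. The product end comes out as a reaction energy of 52.0 kcal/mol in electronic energy between the minima at the two ends of the path at B3LYP/def2-SVP//B3LYP-D3(BJ)/def2-SVP in the gas phase.

Next come the two functionals with the triple-zeta basis set. One of them gives a barrier of 68.0 kcal/mol in electronic energy above the minimum at the reactant end of the path at M06-2X/def2-TZVP//B3LYP-D3(BJ)/def2-SVP in the gas phase, along with a reaction energy of 50.9 kcal/mol in electronic energy between the minima at the two ends of the path at M06-2X/def2-TZVP//B3LYP-D3(BJ)/def2-SVP in the gas phase.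

The other gives a barrier of 66.6 kcal/mol in electronic energy above the minimum at the reactant end of the path at ωB97M-V/def2-TZVP//B3LYP-D3(BJ)/def2-SVP in the gas phase, with a reaction energy of 47.8 kcal/mol in electronic energy between the minima at the two ends of the path at ωB97M-V/def2-TZVP//B3LYP-D3(BJ)/def2-SVP in the gas phase. Against the level of the geometry, going from B3LYP-D3(BJ)/def2-SVP to ωB97M-V/def2-TZVP//B3LYP-D3(BJ)/def2-SVP, in electronic energy in the gas phase, lowers the barrier, counted from the minimum at the reactant end of the path, by 2.4 kcal/mol.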